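How far have the two new ring bonds come when this reaction reaches its transition state? The reaction as drawn is `c1csc([C:4]#[N+:6][O-:5])c1.c1csc([CH:1]=[CH2:8])n1>>c1csc([C:4]2=[N:6][O:5][CH2:8][C@H:1]2c2nccs2)c1`. As drawn, from left to right, this step is a 1,3-dipolar cycloaddition of a nitrile oxide to an alkene. Partner A is `[O-:5][N+:6]#[C:4]c1cccs1`, which bears C4, O5 and N6, and partner B is `[CH2:8]=[CH:1]c1nccs1`, which bears C1 and C8.

Start with the drawing. C4 carries the thiophene ring and is triple-bonded to N6. N6 carries the formal positive charge and is joined to O5, which carries the formal negative charge. On the alkene, C1 carries the thiazole ring and C8 is the methylene end. Two bonds form, C4-C1 and O5-C8, and they close a five-membered ring of C1, C4, N6, O5 and C8. C1-C8 drops to a single bond, and C4-N6 is drawn triple on the left and double on the right. In the product, the thiophene ring on C4 and the thiazole ring on C1 stand on neighbouring ring atoms.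

That leaves several questions. Does one new bond run ahead of the other? Does either partner hand electrons to the other? Which partner pays for the bending? How high is the climb, and where does it end?

The optimised saddle point has a single imaginary frequency of 416i cm-1, and its ring of five reacting atoms shows C4-C1 at 2.21 Å and O5-C8 at 2.14 Å at the transition state. The finished ring has C4-C1 at 1.53 Å at the product end of the path and O5-C8 at 1.44 Å. Charges are IAO charges and bond orders are Wiberg bond orders in the IAO basis, at B3LYP-D3(BJ)/def2-SVP. How far has each new bond travelled? C4-C1 has covered 30% of the way to its product bond order at the transition state, and O5-C8 has covered 33% of the way to its product bond order. At the transition state, O5-C8 and C4-C1 are about equally far along. The old bonds at the saddle point have a bond order of 2.02 for C4-N6 at the transition state and a bond order of 1.54 for C1-C8. The saddle point is early, and the path runs in one stage.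

Now the electrons. The saddle point carries a net charge of 0.00 e on partner A at the transition state and a net charge of 0.00 e on partner B at the transition state. Turning to the frontier orbitals of the two molecules, the gap from the HOMO of partner A to the LUMO of partner B at B3LYP-D3(BJ)/def2-SVP, 4.7 eV, and the gap from the HOMO of partner B to the LUMO of partner A at B3LYP-D3(BJ)/def2-SVP, 4.7 eV, are about the same.

Now the cost. Energies are given in enthalpy at ωB97M-V/def2-TZVP//B3LYP-D3(BJ)/def2-SVP in the gas phase and a barrier is counted from the separated molecules, unless something else is named. For the bending, the electronic distortion energy of partner B at B3LYP-D3(BJ)/def2-SVP in the gas phase, 5.0 kcal/mol, is smaller than that of partner A, 21.4 kcal/mol. The full balance at the saddle point includes the attraction between the partners: the 21.4 kcal/mol of electronic energy to distort partner A, the 5.0 kcal/mol of electronic energy to distort partner B and the electronic interaction energy of -19.2 kcal/mol between them add up to the barrier of 7.2 kcal/mol in electronic energy above the separated molecules at B3LYP-D3(BJ)/def2-SVP in the gas phase. The step as a whole has a barrier of 11.2 kcal/mol at ωB97M-V/def2-TZVP//B3LYP-D3(BJ)/def2-SVP in the gas phase, in enthalpy, above the separated molecules. At the far end of the path stands a reaction energy of -45.8 kcal/mol at ωB97M-V/def2-TZVP//B3LYP-D3(BJ)/def2-SVP in the gas phase, in enthalpy, between the separate, relaxed molecules of the two sides.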